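The first thought of the forecaster on seeing the structures was of a linear dipole that should meet a triple bond. The reaction as drawn is `[CH:4]#[N+:5][CH2-:3].FC(F)(F)OC[C:8]#[CH:7]>>FC(F)(F)OC[C:8]1=[CH:7][CH:4]=[N:5][CH2:3]1`. As drawn, from left to right, this step is a 1,3-dipolar cycloaddition of a nitrile ylide to an alkyne. Partner A is `[CH:4]#[N+:5][CH2-:3]`, which bears C3, C4 and N5, and partner B is `[CH:7]#[C:8]COC(F)(F)F`, which bears C7 and C8. In partner A, N5 stands between C3 and C4. In partner B, C7 and C8 share the triple bond, and the trifluoromethoxymethyl group stands on C8. Two bonds form, C4-C7 and C3-C8. The product carries a five-membered ring that contains the nitrogen.

The forecaster reasoned that the ylide is a high-energy species and that its addition should release a great deal of energy over a shallow barrier. The ether oxygen should act only weakly from its place one carbon removed from the triple bond. The forecaster judged that this pull should lower the barrier a little. The forecaster reasoned that C3 is the nucleophilic end of the ylide (probably a mistake, as in the usual picture that end is the nitrile carbon, C4) and that C3-C8 should be the shorter forming bond at the transition state. On the same view, the forecaster argued that C4-C7 should stay the longer one, taking C4 to be the less polarizable end. With a low barrier and a large release of energy, the transition state should come early, with both forming bonds still long.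

The energies come first. Barriers are counted from the separated molecules; unless something else is named they are given in electronic energy, in the gas phase, at ωB97M-V/def2-TZVP//B3LYP-D3(BJ)/def2-SVP. The calculation opens with a barrier in electronic energy above the separated molecules at B3LYP-D3(BJ)/def2-SVP in the gas phase that comes to 3.9 kcal/mol. Next comes a barrier in electronic energy above the separated molecules at ωB97M-V/def2-TZVP//B3LYP-D3(BJ)/def2-SVP in the gas phase that comes to 6.4 kcal/mol. The blind forecast of 7.0 kcal/mol for the barrier in electronic energy above the separated molecules at ωB97M-V/def2-TZVP//B3LYP-D3(BJ)/def2-SVP in the gas phase lies 0.6 kcal/mol over the calculated value and counts as a hit. Between the two ends of the equation lies a reaction energy of -98.2 kcal/mol in electronic energy between the separate, relaxed molecules of the two sides at ωB97M-V/def2-TZVP//B3LYP-D3(BJ)/def2-SVP in the gas phase.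

The optimised saddle point then answers the question of geometry, beginning with C4-C7 at 2.39 Å at the transition state. The forecast of 2.50 Å for C4-C7 is 0.11 Å longer than the calculated value and counts as a hit. The second forming bond appears as C3-C8 at 2.58 Å. The forecast of 2.25 Å for C3-C8 is 0.33 Å shorter than the calculated value. C4-C7 at the transition state, 2.39 Å, is shorter than C3-C8, 2.58 Å. The guess that C3-C8 would be the shorter forming bond does not hold. The ring bonds of the finished molecule stand as C4-C7 at 1.47 Å at the product end of the path and C3-C8 at 1.51 Å.

What does reshaping the two molecules cost? The electronic distortion energy of partner B at B3LYP-D3(BJ)/def2-SVP in the gas phase, 6.1 kcal/mol, is smaller than that of partner A, 8.7 kcal/mol. The same geometry carries an electronic interaction energy of -11.0 kcal/mol between the two distorted partners at the transition state at B3LYP-D3(BJ)/def2-SVP in the gas phase. Among the frontier orbitals of the separate molecules, the gap from the HOMO of partner A to the LUMO of partner B at B3LYP-D3(BJ)/def2-SVP, 5.8 eV, is smaller than the gap from the HOMO of partner B to the LUMO of partner A at B3LYP-D3(BJ)/def2-SVP, 7.5 eV.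

How far have the bonds come at the saddle point? By bond order is meant the Wiberg bond order in the IAO basis, by charge the IAO charge, at B3LYP-D3(BJ)/def2-SVP. The forming bonds carry a bond order of 0.23 for C4-C7 at the transition state and a bond order of 0.18 for C3-C8. Within the two partners the computed structure has a bond order of 2.63 for C7-C8 and a bond order of 1.48 for N5-C3. In terms of progress, C4-C7 stands at 20% of its change in bond order, and C3-C8 stands at 17% of its change in bond order. On average the two forming bonds stand at 19% of their change in bond order. The blind forecast that the transition state would be early holds: the transition state is early.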